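What could a forecaster see here, and what not? A forecaster with only the drawing could see the structures and the bonds that change, but no energy and no distance. The step as drawn is `CS[CH:8]=[C:6]=O.CSC=[C:9]=[O:4]>>CS/C=[C:9]1\[C@@H:8](SC)[C:6](=O)[O:4]1`. The step drawn here, read from left to right, is a [2+2] cycloaddition of two ketenes to a 4-alkylidene beta-lactone (the diketene type). Partner A is `CSC=C=O`, which bears C6 and C8, and partner B is `CSC=C=O`, which bears O4 and C9.

Begin with what the drawing settles. Both partners are the same molecule, and each carries a methylthio group on its terminal carbon. The product is a ring of four atoms, a lactone with an exocyclic double bond. Two bonds form, C8-C9 and C6-O4. C8-C6 drops to a single bond, and C9-O4 drops to a single bond. Partner A brings C8, with its methylthio group, and C6 into the ring. Partner B brings C9 and O4 into the ring, and its methylthio carbon stays outside, joined to C9 by the existing double bond. The drawing leaves three matters open: how long the two new bonds are at the highest point of the path, where that point lies, and what the climb to it costs.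

The forecaster reasoned that the terminal carbon of a ketene should be nucleophilic and that its central carbon should be strongly electrophilic. It expected C8 to attack C9 well ahead of ring closure through O4. The forecaster judged that the methylthio group on C8 should make that carbon a better nucleophile. It also expected the methylthio group next to C9 to stabilize the developing negative charge. Two substituted carbons meeting at C8 and C9 should push back a little. The forecaster inferred from these effects one value for the barrier above the complex of the two partners. The forecaster guessed a separate length for each of the two forming bonds at the saddle point. The forecaster thought the ketene fragments would be only partly bent toward their product shapes. The forecaster concluded that the transition state should be central.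

Now the calculation, one question at a time. How long is the carbon-carbon contact? The optimised structure has a C8-C9 distance of 1.74 Å at the transition state. The forecast of 2.05 Å for C8-C9 was 0.31 Å too long. And the contact between carbon and oxygen? Here the calculation shows a C6-O4 distance of 2.35 Å. The forecast of 2.45 Å for C6-O4 was 0.10 Å too long, which counts as a hit. How far are these contacts from finished bonds? The yardstick is a C8-C9 distance of 1.51 Å at the product end of the path and a C6-O4 distance of 1.39 Å.

A distance alone says little about how much bonding it carries, and that has to be known next. By bond order is meant the Wiberg bond order in the IAO basis, by charge the IAO charge, at B3LYP-D3(BJ)/def2-SVP. The two new bonds show a bond order of 0.63 for C8-C9 at the transition state and a bond order of 0.13 for C6-O4. The two bonds drawn as double in the ketenes show a bond order of 1.22 for C8-C6 and a bond order of 1.51 for C9-O4. C8-C9 stands at 64% of its change in bond order, and C6-O4 stands at 13% of its change in bond order. The two forming bonds have made 38% of their change in bond order on average. On the place of this point along the path, the blind forecast that the transition state would be central does not hold: the saddle point is early. Does the path pause anywhere, and in what sequence do the bonds move? The path runs in one stage, and along the path C8-C9 changes before C6-O4.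

What remains is the cost of reaching this point. What follows is electronic energy at ωB97M-V/def2-TZVP on geometries from B3LYP-D3(BJ)/def2-SVP in the gas phase wherever nothing else is named, with each barrier counted from the complex of the two partners. The orbitals come first: the gap from the HOMO of partner A to the LUMO of partner B at B3LYP-D3(BJ)/def2-SVP, 5.1 eV, and the gap from the HOMO of partner B to the LUMO of partner A at B3LYP-D3(BJ)/def2-SVP, 5.1 eV, are about the same. Then the price of bending each molecule: the electronic distortion energy of partner A at B3LYP-D3(BJ)/def2-SVP in the gas phase, 13.0 kcal/mol, is smaller than that of partner B, 29.2 kcal/mol. Against this price comes an electronic interaction energy of -23.4 kcal/mol between the two distorted partners at the transition state at B3LYP-D3(BJ)/def2-SVP in the gas phase. The 13.0 kcal/mol of electronic energy to distort partner A, the 29.2 kcal/mol of electronic energy to distort partner B and the electronic interaction energy of -23.4 kcal/mol between them add up to the barrier of 18.8 kcal/mol in electronic energy above the separated molecules at B3LYP-D3(BJ)/def2-SVP in the gas phase. Across the whole step the calculation has a -23.0 kcal/mol reaction energy in electronic energy between the minima at the two ends of the path at ωB97M-V/def2-TZVP//B3LYP-D3(BJ)/def2-SVP in the gas phase. One question is left, the height of the climb out of the complex. The step needs a barrier in electronic energy above the complex of the two partners at ωB97M-V/def2-TZVP//B3LYP-D3(BJ)/def2-SVP in the gas phase that comes to 25.3 kcal/mol. The blind forecast of 26.0 kcal/mol for the barrier in electronic energy above the complex of the two partners at ωB97M-V/def2-TZVP//B3LYP-D3(BJ)/def2-SVP in the gas phase was 0.7 kcal/mol too high, which counts as a hit.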